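Start at the reactant end, with the two partners still apart. On the left stands `FC(F)[C:9]#[N+:7][S-:2]`: C9 carries the difluoromethyl group and is triply bonded to N7, and N7 is bonded in turn to S2. As drawn, N7 has the plus charge and S2 the minus charge. On the right stands `CN(C)[C:4]#[N:5]`: a cyano group, C4 triply bonded to N5, with a dimethylamino group on C4.

The step as drawn runs `FC(F)[C:9]#[N+:7][S-:2].CN(C)[C:4]#[N:5]>>CN(C)[c:4]1[s:2][n:7][c:9](C(F)F)[n:5]1`. The step drawn here, read from left to right, is a 1,3-dipolar cycloaddition of a nitrile sulfide to a nitrile.

Read the drawing atom by atom. Two bonds form: C9-N5 and S2-C4. The chain C9, N7, S2 supplies three ring atoms and the pair C4, N5 supplies two, so a ring closes. The product `CN(C)[c:4]1[n:5][c:9](C(F)F)[n:7][s:2]1` has a five-membered ring. That ring holds one sulfur, two nitrogens and two carbons. In it, N7 stands between S2 and C9, and N5 stands between C9 and C4. The difluoromethyl group stays on C9 and the dimethylamino group stays on C4. Neither partner loses an atom, and the formal charges of the left partner are gone from the product as drawn.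

The drawing leaves open what happens on the way there, so the path itself has to be followed. For the numbers that come next, energies are given in electronic energy at B3LYP-D3(BJ)/def2-SVP in the gas phase, unless something else is named, and a barrier is counted from the complex of the two partners. By bond order is meant the Wiberg bond order in the IAO basis, by charge the IAO charge.

Where does the transition state lie? The transition state comes at 24% of the stretch of the path in which the bonds change. In the calculation, the pair to look at there is C9-N5 with S2-C4. 24% into the stretch of the path in which the bonds change, the electronic energy at B3LYP-D3(BJ)/def2-SVP in the gas phase stands at 12.0 kcal/mol above the complex of the two partners; C9-N5 is 1.90 Å long (bond order 0.39), S2-C4 is 3.04 Å long (0.13). The calculation has a barrier of 12.0 kcal/mol in electronic energy above the complex of the two partners at B3LYP-D3(BJ)/def2-SVP in the gas phase. A second calculation has a barrier of 13.6 kcal/mol in electronic energy above the complex of the two partners at ωB97M-V/def2-TZVP//B3LYP-D3(BJ)/def2-SVP in the gas phase.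

How far have the two forming bonds come at that saddle point, taken as a pair? The two forming bonds have made 22% of their change in bond order at the transition state, on average: by that measure (under 40% early, over 60% late) it is early; where it lies on the way, in per cent of the stretch, is another measure.

Do C9-N5 and S2-C4 form together or one after the other? Along the path S2-C4 lags behind C9-N5. Along the path the bonds change in one stage.

At what place on the stretch does each new bond reach the middle of its change? C9-N5 reaches half of its change at 34% of the stretch of the path in which the bonds change, and S2-C4 reaches half of its change at 65% of that stretch.

On the computed path, the atoms to watch next are S2 and C4. 75% into the stretch of the path in which the bonds change, the electronic energy at B3LYP-D3(BJ)/def2-SVP in the gas phase stands at 19.1 kcal/mol below the complex of the two partners; C9-N5 is 1.41 Å long (bond order 1.10), S2-C4 is 2.32 Å long (0.67). The point at 75% of that stretch is not the path's end: its energy stands 34.3 kcal/mol above the minimum at the product end of the path. For the step as a whole, the calculation finds a -53.4 kcal/mol reaction energy in electronic energy between the minima at the two ends of the path at B3LYP-D3(BJ)/def2-SVP in the gas phase.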